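The forecaster thought of the nitrogen bridge the moment it saw the structures. The step as drawn is `C[C@@]1([N+](=O)[O-])C[C@@H:7]2[CH:4]=[CH:9][C@H:6]1[N:5]=[N:1]2>>C[C@@]1([N+](=O)[O-])C[CH:7]=[CH:4][CH:9]=[CH:6]1.[N:1]#[N:5]`. As drawn, from left to right, this step is a retro-Diels-Alder loss of dinitrogen from the bridged adduct of an azine and an alkene or allene.

The carbon ring has six atoms: C7, C4, C9, C6, the carbon bearing the methyl and nitro groups, and a methylene. C6 and C7 each hold one nitrogen of the bridge, and the ring double bond lies between C4 and C9. C6 stands next to the carbon with the two groups, while C7 stands next to the methylene. Two bonds break, C7-N1 and N5-C6. In the same step C7-C4 and C6-C9 rise to double bonds, C9-C4 drops to a single bond, and N1-N5 rises to a triple bond. What remains of the bicycle is a six-membered ring with two double bonds in a row, and the methyl and nitro groups stay on their carbon.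

The forecaster reasoned that losing so stable a small molecule and gaining a conjugated ring should make the step strongly downhill. It concluded that the saddle point should come early. Both breaking bonds would then be stretched only moderately past ordinary single-bond lengths. The forecaster judged bridged rings of this kind to be fragile, and it expected a low barrier. The forecaster thought that the nitro group would pull on N5-C6. It reasoned that this bond should then stretch further than C7-N1.

How far have the two bonds stretched at the saddle point? Start with C7-N1, the bond on the methylene side. The calculated reactant has C7-N1 measuring 1.52 Å at the reactant end of the path, while the optimised saddle point shows C7-N1 measuring 1.80 Å at the transition state. The forecast of 2.00 Å for C7-N1 proved 0.20 Å too long.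

Now the other bond, on the side of the nitro group. The same two structures have N5-C6 measuring 1.53 Å at the reactant end of the path and then N5-C6 measuring 1.84 Å at the transition state. The forecast of 2.18 Å for N5-C6 proved 0.34 Å too long. Side by side, N5-C6 at the transition state, 1.84 Å, is longer than C7-N1, 1.80 Å.

Bond orders come next. The charges are IAO charges and the bond orders are of Wiberg's kind, in the IAO basis, at B3LYP-D3(BJ)/def2-SVP. The saddle point carries a bond order of 0.60 for C7-N1 at the transition state and a bond order of 0.59 for N5-C6. Inside the ring it has a bond order of 1.23 for C7-C4, a bond order of 1.24 for C6-C9 and a bond order of 1.61 for C9-C4. The pair of nitrogens there stands at a bond order of 2.32 for N1-N5.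

How far along is the whole change? The path has a single stage, and along the path N5-C6 and C7-N1 change together. C7-N1 has made 35% of its change in bond order at the transition state, and N5-C6 has made 36% of its change in bond order. The blind forecast that the transition state would be early holds: the saddle point is early.

Energy is the last question. Unless something else is named, an energy here is an electronic energy at ωB97M-V/def2-TZVP on geometries from B3LYP-D3(BJ)/def2-SVP in the gas phase and a barrier is counted from the reactant at its lowest located minimum. The step as a whole comes to a reaction energy of -38.7 kcal/mol at ωB97M-V/def2-TZVP//B3LYP-D3(BJ)/def2-SVP in the gas phase, in electronic energy, between the separate, relaxed molecules of the two sides.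

Surroundings can be tried on the climb as well. Going from the gas phase to the SMD (solvation model based on density) continuum model of acetonitrile at B3LYP-D3(BJ)/def2-SVP, in electronic energy, raises the barrier, counted from the reactant at its lowest located minimum, by 1.9 kcal/mol. In the other continuum case, going from the gas phase to the SMD (solvation model based on density) continuum model of toluene at B3LYP-D3(BJ)/def2-SVP, in electronic energy, moves the barrier, counted from the reactant at its lowest located minimum, by 0.9 kcal/mol: the two values count as about the same.

The height of the saddle point itself remains. Level after level on the same structures (the saddle point and the minima on both sides, from B3LYP-D3(BJ)/def2-SVP), the barrier in electronic energy above the reactant at its lowest located minimum in the gas phase reads 6.3 kcal/mol at B3LYP-D3(BJ)/def2-SVP, 5.1 kcal/mol at B3LYP-D3(BJ)/def2-TZVP, 9.1 kcal/mol at PBE0-D3(BJ)/def2-TZVP, 10.2 kcal/mol at ωB97X-D/6-311+G(d,p) and 10.1 kcal/mol at ωB97M-V/def2-TZVP. The blind forecast of 18.0 kcal/mol for the barrier in electronic energy above the reactant at its lowest located minimum at ωB97M-V/def2-TZVP//B3LYP-D3(BJ)/def2-SVP in the gas phase proved 7.9 kcal/mol too high.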